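The trifluoromethyl member is drawn as `C=C/[CH:1]=[CH:9]\[CH:3]=[CH:5]/[CH2:6]C(F)(F)F>>C=C[CH2:1]/[CH:9]=[CH:3]\[CH:5]=[CH:6]\C(F)(F)F`, and the hydroxymethyl member as `C=C/[CH:1]=[CH:9]\[CH:3]=[CH:5]/[CH2:6]CO>>C=C[CH2:1]/[CH:9]=[CH:3]\[CH:5]=[CH:6]\CO`. The two reactions shown share their class: either one, taken from left to right as drawn, is a [1,5]-sigmatropic hydrogen shift.

Both members share one open carbon chain, which runs from a terminal methylene end through C1, C9, C3 and C5 to C6, and the same named atoms carry the change in each. On the left-hand side of each reaction stands a triene, with double bonds at C1 and C9 and at C3 and C5, and with H6 on C6. On the right-hand side stands an isomer of that triene, in which the former H6 sits on C1. The right-hand side has a new bond, H6-C1, and H6-C6 is lost. C3-C9 rises to a double bond and C6-C5 rises to a double bond, while C9-C1 drops to a single bond and C5-C3 drops to a single bond. The one group changed is the substituent on C6: the trifluoromethyl group in the trifluoromethyl member, the hydroxymethyl group in the hydroxymethyl member. On the left-hand side it sits directly on an atom whose bonds change, the carbon that holds H6. On the right-hand side it sits on that same atom, now a doubly bonded carbon joined to C5.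

A reaction energy is, for both members, the difference between the reactant and the product, each at its lowest located minimum, left-hand side subtracted from right-hand side; the four numbers rest on the structures optimised at B3LYP-D3(BJ)/def2-SVP, on which the harmonic frequencies are computed at the same level; what is compared throughout is the reaction energy at B3LYP-D3(BJ)/def2-SVP in the gas phase; a difference of 1.0 kcal/mol or less is too close to call; above that, the lower reaction energy is the more negative or less positive one; free energy is meant at 298.15 K, with each molecule as an ideal gas at 1 atm.

The reaction energies in electronic energy are 7.8 kcal/mol (the trifluoromethyl member) and 6.7 kcal/mol (the hydroxymethyl member); the hydroxymethyl member's reaction energy is the lower of the two, by 1.1 kcal/mol.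

In free energy, 6.9 kcal/mol is computed as the reaction energy of the trifluoromethyl member, 5.3 kcal/mol as that of the hydroxymethyl member; the difference comes to 1.6 kcal/mol, and the lower value belongs to the hydroxymethyl member.

The difference, the hydroxymethyl member's reaction energy less the trifluoromethyl member's, is what a formal exchange would cost or give: the hydroxymethyl member's reaction forwards together with the trifluoromethyl member's backwards.

The shifts from electronic energy to free energy are -0.9 kcal/mol (the trifluoromethyl member) and -1.4 kcal/mol (the hydroxymethyl member); with its sign, the difference is -1.1 kcal/mol before and -1.6 kcal/mol after the change, 0.5 kcal/mol apart.

For 146 pairs from 105 reactions of the class, a pair's difference changes by a median of 0.4 kcal/mol, against 0.4 kcal/mol for a reaction energy alone, both as sizes; in eight pairs out of ten the change is 0.8 kcal/mol or less; for the 81 pairs that can be ranked in electronic energy, the ranking in free energy is the same in 66, reversed in none and too close to call in 15; that count includes this pair.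

For a pair of the class that was not counted, take the difference as it stands in electronic energy and use that value in free energy: eight pairs out of ten stay within 0.8 kcal/mol; the ranking is kept in 66 of 81 ranked pairs; for a single reaction energy the median shift, 0.4 kcal/mol, is not above the 0.4 kcal/mol by which a difference changes; the 0.8 kcal/mol reflects how the differences scatter, not how accurate the harmonic treatment is.

Carried over unchanged, this pair's difference would be off by 0.5 kcal/mol, within the 0.8 kcal/mol allowed; in electronic energy as in free energy, the lower reaction energy belongs to the hydroxymethyl member.

How often such an estimate holds was counted on some computed cases of the class; for further cases it may hold less often.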